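Every bond survives this step, and the fused aromatic ring system, the isoxazole ring, the chlorinated methoxyphenyl ring and its ethane linker all stay as drawn on both sides: `[CH:5]1([n:4]2c(CCc3ccc(OC)c(c3)Cl)nc3cc(ccc23)-c2c(onc2C)C)[CH2:9][CH2:1][C:8]([F:7])([F:2])[CH2:6][CH2:3]1`. The moving part is the carbon ring C5-C3-C6-C8-C1-C9, which holds N4 at C5 and both F2 and F7 at C8. The step is a cyclohexane ring passing out of its chair. A sound answer first fixes where the ring's substituents stand at the start. In the chair, N4 on C5 is equatorial, F2 on C8 is equatorial and F7 on C8 is axial. The numbers below all have one origin. The origin of both geometries and energies is a neural network potential, OrbMol v2. A forecast was made from the drawing alone.

The forecaster reasoned that leaving the chair meant crossing a crest where several ring atoms came toward one plane and ring bonds were forced toward eclipsing, and it took the plain carbon ring as the reference for that cost. It judged that C8, with its short polar bonds to F2 and F7 and a slightly opened ring angle, tolerated flattening better than a methylene did, and, mistakenly (fluorine is slightly larger than hydrogen), that axial F7 brought smaller contacts across the ring than a hydrogen-bearing ring carbon, which in its view trimmed the crest a little and the twist-boat slightly less. At C5 it saw the fused group on N4 staying pseudo-equatorial in the end state, with no large axial penalty. The ring plane of that group still had to avoid the hydrogens at C3 and C9, while the phenylethyl chain and the peri aromatic hydrogen pressed on the hydrogen of C5, and it trusted small torsions about the nitrogen to absorb most of this. The dimethylisoxazole and chloromethoxyphenyl groups it treated as spectators, allowing only for some gas-phase folding, and it gave the carbon–fluorine dipoles little weight across the ring. It therefore committed to a crest slightly under that of the parent ring and an end state slightly under the parent's as well.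

The calculation then traced the ring along a single path between its end points. The potential stands in for ωB97M-V in def2-TZVPD. The two minima are a chair and a twist-boat. The ring's puckering amplitude goes from 0.56 Å in the chair to 0.56 Å at the top and to 0.74 Å in the twist-boat. How far does the ring climb? Barriers count from the first minimum, in gas-phase electronic energy. The path makes a climb of 9.3 kcal/mol to the saddle point. The barrier is that of one starting conformer. The second minimum sits 6.7 kcal/mol above the first. The same path carries a return barrier of 2.6 kcal/mol. The limits of this answer need stating before the verdicts. The opposite chair lies beyond this step and was not calculated. Whether this chair is the lower of the two was not computed. The verdicts now follow, each set against the forecast. The forecast of 10.3 kcal/mol for the barrier was 1.0 kcal/mol too high. The guess of 5.6 kcal/mol for end minus start ended up 1.1 kcal/mol too low.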